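On seeing `Cl[C:7]1=[CH:9]C[CH:2]=[CH:5]1.COC(OC)/[CH:1]=[N:6]/C>>COC(OC)[C@H:1]1[C@@H:2]2C[C@@H:9]([C:7](Cl)=[CH:5]2)[N:6]1C`, the forecaster thought that the five-membered ring would act as the diene and that the carbon-nitrogen double bond of the other molecule would act as the dienophile. The step drawn here, read from left to right, is a hetero-Diels-Alder reaction of a diene with a heterodienophile. Partner A is `Cl[C:7]1=[CH:9]C[CH:2]=[CH:5]1`, which bears C2, C5, C7 and C9, and partner B is `C/[N:6]=[CH:1]/C(OC)OC`, which bears C1 and N6.

What has to change can be read off the drawing. The chlorine stands on C7, the dimethoxymethyl group on C1 and the methyl group on N6. Two new bonds form, C2-C1 and C9-N6, and they tie the two molecules into a bridged bicyclic skeleton with the nitrogen in one of its bridges. C1-N6 drops to a single bond. C2-C5 and C7-C9 drop to single bonds, and C5-C7 rises to a double bond, so the chlorine ends up on the one double bond left in the product.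

How high should the climb be? The forecaster reasoned that the ring held its diene in the reactive shape, which should keep the cost of reaching the transition state low. It thought that the chlorine on an inner diene carbon would have a mild effect. It expected the dimethoxymethyl group to withdraw weakly and the methyl group to donate mildly. The forecaster argued that neutral imines were sluggish dienophiles without acid. It judged the electronic match between these two molecules to be poor, so the barrier should stand above that of a strongly activated pair.

How should the forming bonds look at the top? The forecaster reasoned that C1 was the more electrophilic end of the double bond and that the lone pair on N6 would repel the approaching end of the diene. It expected C2-C1 to be the shorter of the two forming bonds at the transition state, and C9-N6 should be the longer.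

Where should the transition state lie? The forecaster concluded that it should lie in the middle of the path.

Now the calculation. The saddle point has a single imaginary frequency of 508i cm-1, and the path has a single stage. It belongs to the endo path, with the dimethoxymethyl group as the reference, and its reacting atoms form a ring of six atoms.

What does the step cost and return? Unless something else is named, barriers are counted from the separated molecules and given in electronic energy, in the gas phase, at ωB97M-V/def2-TZVP//B3LYP-D3(BJ)/def2-SVP. The step as a whole carries a -20.9 kcal/mol reaction energy in electronic energy between the separate, relaxed molecules of the two sides at ωB97M-V/def2-TZVP//B3LYP-D3(BJ)/def2-SVP in the gas phase.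

What is paid on the way up? The electronic distortion energy of partner A at B3LYP-D3(BJ)/def2-SVP in the gas phase, 21.9 kcal/mol, is larger than that of partner B, 16.6 kcal/mol. Set against these two costs stands an electronic interaction energy of -19.3 kcal/mol between the two distorted partners at the transition state at B3LYP-D3(BJ)/def2-SVP in the gas phase. The 21.9 kcal/mol of electronic energy to distort partner A, the 16.6 kcal/mol of electronic energy to distort partner B and the electronic interaction energy of -19.3 kcal/mol between them add up to the barrier of 19.2 kcal/mol in electronic energy above the separated molecules at B3LYP-D3(BJ)/def2-SVP in the gas phase. The figure to carry forward is a barrier that comes to 24.3 kcal/mol in electronic energy above the separated molecules at ωB97M-V/def2-TZVP//B3LYP-D3(BJ)/def2-SVP in the gas phase. The blind forecast of 23.0 kcal/mol for the barrier in electronic energy above the separated molecules at ωB97M-V/def2-TZVP//B3LYP-D3(BJ)/def2-SVP in the gas phase lies 1.3 kcal/mol under the calculated value and counts as a hit.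

How do the frontier orbitals of the two partners stand to each other? The gap from the HOMO of partner A to the LUMO of partner B at B3LYP-D3(BJ)/def2-SVP, 5.8 eV, and the gap from the HOMO of partner B to the LUMO of partner A at B3LYP-D3(BJ)/def2-SVP, 5.9 eV, are about the same.

Next come the forming bonds themselves. As a yardstick, the path ends with C2-C1 measuring 1.56 Å at the product end of the path and C9-N6 measuring 1.49 Å. The optimised saddle point has C2-C1 measuring 2.09 Å at the transition state. The forecast of 2.15 Å for C2-C1 is 0.06 Å longer than the calculated value and counts as a hit. At the nitrogen end stands C9-N6 measuring 2.14 Å. The forecast of 2.40 Å for C9-N6 is 0.26 Å longer than the calculated value.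

How far has the electronic structure moved by then? The charges are IAO charges and the bond orders are of Wiberg's kind, in the IAO basis, at B3LYP-D3(BJ)/def2-SVP. Between the molecules, partner A has given up 0.14 e of charge at the transition state, and partner B has taken up 0.14 e of charge at the transition state. Within the ring the calculation shows C5-C7 with a bond order of 1.42 at the transition state, C2-C5 with a bond order of 1.36 and C7-C9 with a bond order of 1.37. The old double bond of partner B stands as C1-N6 with a bond order of 1.43.

That leaves the new bonds and the place of the transition state on the path. The bond order of C2-C1 at the transition state, 0.45, is larger than that of C9-N6, 0.39. C2-C1 has made 47% of its change in bond order at the transition state, and C9-N6 has made 40% of its change in bond order. The two forming bonds have made 44% of their change in bond order on average. The blind forecast that the transition state would be central holds: the transition state is central.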